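`C[CH:1]=[N+:4]=[N-:3].FC(F)(F)c1ccc(C[C:2]#[CH:7])cc1`

One group separates the two reactions: the group on C1 is methyl in `CC=[N+]=[N-]` and acetyl in `CC(=O)C=[N+]=[N-]`. Both meet the same partner, `C#CCc1ccc(C(F)(F)F)cc1`, and nothing differs in that molecule. The methyl member is drawn in full as `C[CH:1]=[N+:4]=[N-:3].FC(F)(F)c1ccc(C[C:2]#[CH:7])cc1>>C[C@H:1]1[N:4]=[N:3][CH:7]=[C:2]1Cc1ccc(C(F)(F)F)cc1`, and the acetyl member carries the same labels on its reacting atoms.

Reading the drawing, C1 bonds to C2, the alkyne carbon that carries the methylene group. N3, the end nitrogen, bonds to C7, the terminal alkyne carbon. C1-C2 and N3-C7 are the new bonds, C1-N4 drops to a single bond, C2-C7 drops from a triple to a double bond, and the product holds a ring of five atoms. The varied group sits directly on C1, an atom that gains a bond. Does that group alter the height of the barrier, and by how much? Does it disturb the way the two new bonds grow? Where does each member end?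

The height comes first. Unless something else is named, an energy here is an electronic energy at ωB97M-V/def2-TZVP on geometries from B3LYP-D3(BJ)/def2-SVP in the gas phase and a barrier is counted from the complex of the two partners. Going from the acetyl member to the methyl member lowers the barrier in electronic energy above the complex of the two partners at ωB97M-V/def2-TZVP//B3LYP-D3(BJ)/def2-SVP in the gas phase by 5.5 kcal/mol, from 24.7 kcal/mol to 19.2 kcal/mol.

Now the transition states. In both members the reacting atoms form a ring of five atoms, and the acetyl member is s-trans there: the oxygen of its carbonyl group lies on the side of its bond to C1 away from the double bond C1-N4. Bond orders are Wiberg bond orders in the IAO basis, at B3LYP-D3(BJ)/def2-SVP. The bond at the substituted atom is C1-C2, and its partner in the ring closure is N3-C7. Does either run ahead in the acetyl member? At the transition state of the acetyl member, C1-C2 and N3-C7 are about equally far along. Across the pair, the two members are about the same in the mean share of their change in bond order that the two forming bonds have made, the share of its change in bond order that C1-C2 has made and the share of its change in bond order that N3-C7 has made, all at the transition state.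

Where on the path do these saddle points stand? The transition state is early in both members.

How evenly do the two new bonds change in each member? The synchronicity at the transition state of the acetyl member, 0.99, is larger than that at the transition state of the methyl member, 0.90.

Where does the step end? Each member arrives at its ring product. The reaction energy in electronic energy between the minima at the two ends of the path at ωB97M-V/def2-TZVP//B3LYP-D3(BJ)/def2-SVP in the gas phase for the acetyl member, -43.1 kcal/mol, is higher than that for the methyl member, -53.9 kcal/mol.

What remains is the barrier from the method that produced the geometries. The methyl member has a barrier of 18.0 kcal/mol in electronic energy above the complex of the two partners at B3LYP-D3(BJ)/def2-SVP in the gas phase for the methyl member. The acetyl member has a barrier of 21.6 kcal/mol in electronic energy above the complex of the two partners at B3LYP-D3(BJ)/def2-SVP in the gas phase for the acetyl member.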